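A: The forecaster could see the structures, the bonds that change, the level and the medium, and it could see no number of the calculation. The step as drawn is `COC(=O)[C:2]1=[CH:7][C@H:8]2CC[C@@H:5]1[O:6][C:1]2=O>>COC(=O)[C:2]1=[CH:5]CC[CH:8]=[CH:7]1.O=[C:1]=[O:6]`. As drawn, from left to right, this step is a retro-Diels-Alder loss of carbon dioxide from the bicyclic adduct of a 2-pyrone and an alkene.

B: Read me the drawing first. What is joined to what?

A: The reactant is a ring of six carbons spanned by a lactone bridge. C5 and C8 are the bridgeheads, and two methylene carbons link them on one side. C5 carries O6, C8 carries the carbonyl carbon C1, and C2 bears the ester group and is double-bonded to C7.

B: Which bonds have to go, and what is left?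

A: C8-C1 breaks and C5-O6 breaks, and the bridge leaves as carbon dioxide. In the remaining ring C8-C7 rises to a double bond, C2-C5 rises to a double bond and C7-C2 drops to a single bond. In the departing molecule O6-C1 rises to a double bond. The ester group is drawn alike on both sides.

B: From that drawing alone, what was the forecaster's view of the climb?

A: The forecaster reasoned that the barrier would be set by the cost of loosening two sigma bonds at once.

B: Did it count anything in favour of a lower climb?

A: It thought the weak carbon-oxygen bond would push the barrier to the lower side.

B: And the distances at the saddle point?

A: The forecaster judged C5-O6 to be the weaker of the two breaking bonds. It expected C8-C1 to be the longer one in absolute terms at the saddle point.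

B: Where on the path would it put that saddle point?

A: The forecaster expected a moderate release of energy overall. The forecaster pictured both breaking bonds partly gone at the saddle point, and it concluded that the transition state would be central.

B: Now the calculation. Begin with the carbon-carbon bond of the bridge.

A: The optimised path opens with a C8-C1 distance of 1.53 Å at the reactant end of the path and reaches a C8-C1 distance of 1.83 Å at the transition state. The forecast of 2.28 Å for C8-C1 came out 0.45 Å too long.

B: The oxygen side?

A: There the calculation takes the bridge from a C5-O6 distance of 1.45 Å at the reactant end of the path to a C5-O6 distance of 2.15 Å at the transition state. The forecast of 2.12 Å for C5-O6 came out 0.03 Å too short, which counts as a hit.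

B: Can we put the two bonds on one scale?

A: By bond order is meant the Wiberg bond order in the IAO basis, by charge the IAO charge, at B3LYP-D3(BJ)/def2-SVP. The saddle point holds C8-C1 with a bond order of 0.55 at the transition state and C5-O6 with a bond order of 0.28. C8-C1 has covered 41% of the way to its product bond order, and C5-O6 has covered 69% of the way to its product bond order. The two breaking bonds have made 55% of their change in bond order on average, with a synchronicity of 0.75 at the transition state. Concerning the place of the saddle point on the path, the blind forecast that the transition state would be central holds: the saddle point is central.

B: What do the other bonds look like there?

A: The ring carries C8-C7 with a bond order of 1.31 at the transition state, C2-C5 with a bond order of 1.37 and C7-C2 with a bond order of 1.37. The departing molecule has O6-C1 with a bond order of 1.52. The path runs in one stage.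

B: Then the energies. How high is the climb?

A: Here the level is ωB97M-V/def2-TZVP//B3LYP-D3(BJ)/def2-SVP in the gas phase, energies are told in electronic energy with zero-point energy and a barrier is measured from the reactant at its lowest located minimum, save where something else is named. The balance of the step comes to a reaction energy of -5.2 kcal/mol between the separate, relaxed molecules of the two sides, in electronic energy with zero-point energy at ωB97M-V/def2-TZVP//B3LYP-D3(BJ)/def2-SVP in the gas phase. On the way the step has to pass a barrier of 35.8 kcal/mol above the reactant at its lowest located minimum, in electronic energy with zero-point energy at ωB97M-V/def2-TZVP//B3LYP-D3(BJ)/def2-SVP in the gas phase. The blind forecast of 30.0 kcal/mol for the barrier in electronic energy with zero-point energy above the reactant at its lowest located minimum at ωB97M-V/def2-TZVP//B3LYP-D3(BJ)/def2-SVP in the gas phase came out 5.8 kcal/mol too low.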